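Notes to self on one cycloaddition and on what its barrier means. The diene `[CH2:9]=[CH:3][C:4](=[CH2:5])C(F)(F)F` carries a trifluoromethyl group on C4, an inner carbon; its ends C5 and C9 are plain methylene groups. The alkene `N#C/[CH:1]=[CH:7]/Cl` has a cyano group on C1 and a chlorine on C7, on opposite sides of the double bond. Two bonds form, C5-C1 and C9-C7. C3-C4 rises to a double bond, while C9-C3, C4-C5 and C7-C1 each drop to a single bond. The product `N#C[C@@H]1CC(C(F)(F)F)=CC[C@H]1Cl` is a cyclohexene. The transition state is a ring of six reacting atoms, exo.

The forecaster reasoned that the cyano group would help the alkene while the chlorine would work against it. It reasoned that the trifluoromethyl group would take electron density out of the diene, so that the pairing should be sluggish. The forecaster judged the given orientation, C1 to C5, to be the electronically poorer one and expected a further cost from it. For the reaction energy it reasoned that two pi bonds would be traded for two sigma bonds in an unstrained ring, and it expected the substituents to change this only slightly.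

Convention for these notes: what follows is electronic energy at ωB97M-V/def2-TZVP on geometries from B3LYP-D3(BJ)/def2-SVP in the gas phase wherever nothing else is named, with each barrier counted from the separated molecules. For the saddle point the calculation gives a 19.2 kcal/mol barrier in electronic energy above the separated molecules at ωB97M-V/def2-TZVP//B3LYP-D3(BJ)/def2-SVP in the gas phase. On that height, the blind forecast of 23.5 kcal/mol for the barrier in electronic energy above the separated molecules at ωB97M-V/def2-TZVP//B3LYP-D3(BJ)/def2-SVP in the gas phase came out 4.3 kcal/mol too high. Across the whole step, the blind forecast of -36.0 kcal/mol for the reaction energy in electronic energy between the separate, relaxed molecules of the two sides at ωB97M-V/def2-TZVP//B3LYP-D3(BJ)/def2-SVP in the gas phase came out 15.8 kcal/mol too high.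

Now the kinds of energy. With zero-point energy the same saddle point has a 20.7 kcal/mol barrier in electronic energy with zero-point energy above the separated molecules at ωB97M-V/def2-TZVP//B3LYP-D3(BJ)/def2-SVP in the gas phase. The enthalpy of activation is the enthalpy difference between transition state and starting molecules, meaning electronic energy plus zero-point and thermal terms. Here that is a 20.0 kcal/mol barrier in enthalpy above the separated molecules at ωB97M-V/def2-TZVP//B3LYP-D3(BJ)/def2-SVP in the gas phase. Next comes a 33.4 kcal/mol barrier in free energy (harmonic, 1 atm) above the separated molecules at ωB97M-V/def2-TZVP//B3LYP-D3(BJ)/def2-SVP in the gas phase. Treating the low modes differently leaves a 34.4 kcal/mol barrier in free energy (low modes after Grimme, 1 atm) above the separated molecules at ωB97M-V/def2-TZVP//B3LYP-D3(BJ)/def2-SVP in the gas phase. Changing the standard state of the harmonic value yields a 31.5 kcal/mol barrier in free energy (harmonic, 1 M) above the separated molecules at ωB97M-V/def2-TZVP//B3LYP-D3(BJ)/def2-SVP in the gas phase.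

Then the levels, geometries untouched: with the saddle point and the minima on both sides kept as optimised at B3LYP-D3(BJ)/def2-SVP, the barrier in electronic energy above the separated molecules in the gas phase comes to 13.0 kcal/mol at B3LYP-D3(BJ)/def2-SVP, 15.7 kcal/mol at M06-2X/6-31G(d), 13.9 kcal/mol at PBE0-D3(BJ)/def2-TZVP, 18.6 kcal/mol at ωB97X-D/6-311+G(d,p) and 19.2 kcal/mol at ωB97M-V/def2-TZVP. Solvent comes at the end of the list. In one acetonitrile model, going from the gas phase to the SMD (solvation model based on density) continuum model of acetonitrile at B3LYP-D3(BJ)/def2-SVP, in electronic energy, lowers the barrier, counted from the separated molecules, by 1.2 kcal/mol. For toluene, going from the gas phase to the SMD (solvation model based on density) continuum model of toluene at B3LYP-D3(BJ)/def2-SVP, in electronic energy, moves the barrier, counted from the separated molecules, by 0.3 kcal/mol, which counts as about the same.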